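Which bonds change in the step `COC(=O)c1ccc([C:9]#[N+:6][CH-:2]/[CH:3]=[CH:5]/C)cc1>>COC(=O)c1ccc([C:9]2=[N:6][CH:2]=[CH:3][C@H:5]2C)cc1`, and what stands on each side of it?

C9 carries a benzene ring whose para position holds a methyl ester group, and C5, at the other end of the chain, carries a methyl group and one hydrogen. The step drawn here, read from left to right, is a 1,5-electrocyclisation of a C-vinyl nitrile ylide.

The reactant is an open chain attached to that benzene ring. C9 is triply bonded to N6, which bears a formal positive charge. N6 is singly bonded to C2, which has one hydrogen and a formal negative charge. C2 is singly bonded to C3, and C3-C5 is a double bond drawn trans, with C2 and the methyl group on opposite sides of it. The product is a neutral molecule with a new five-membered ring made of C9, N6, C2, C3 and C5. New on the product side is C9-C5, the one bond that forms, and no bond between labelled atoms breaks. C9-N6, drawn triple in the reactant, is drawn double in the product. C3-C5 drops to a single bond. C2-C3 rises to a double bond. The formal charges on N6 and C2 are gone from the product as drawn. C5 now has four different neighbours, namely hydrogen, the methyl group, C3 and C9; it is a stereocentre, and the product is drawn as one enantiomer.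

One set of geometries, optimised at B3LYP-D3(BJ)/def2-SVP, serves both levels; all energies are electronic energies in the gas phase; each reaction energy is taken between the reactant and the product, each at its lowest located minimum. At M06-2X/def2-TZVP this step's reaction energy is -45.2 kcal/mol; at ωB97M-V/def2-TZVP it is -49.2 kcal/mol: the reaction energy shifts by -4.0 kcal/mol. For this class (145 counted steps), the shift has its median at -3.9 kcal/mol; -4.3 kcal/mol to -3.1 kcal/mol holds eight of ten; among those counted, this step lies inside that span. With a further step of this class in hand, the class's rule gives that step's reaction energy at ωB97M-V/def2-TZVP as the one at M06-2X/def2-TZVP less 3.9 kcal/mol, allowing 0.8 kcal/mol, as far as that span reaches from the median; such a margin covers the move from one level to the other and says nothing of the error left at the second. Worked on this step, -45.2 kcal/mol less 3.9 kcal/mol makes -49.1 kcal/mol; at ωB97M-V/def2-TZVP the calculation gives -49.2 kcal/mol; the difference, 0.1 kcal/mol, is inside the margin; taken over unchanged, the value at M06-2X/def2-TZVP would lie 4.0 kcal/mol from the one at ωB97M-V/def2-TZVP.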